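The drawing to read: `[CH:3]#[CH:4].COC(=O)c1ccc([S:6][OH:9])cc1>>COC(=O)c1ccc([S@:6]([CH:4]=[CH2:3])=[O:9])cc1`. On the aromatic side, S6 carries the benzene ring and O9, and O9 carries H9. Opposite S6 on that ring, in the para position, sits a methyl ester group, its carbonyl carbon joined straight to the ring. That whole molecule is an aryl sulfenic acid, with sulfur bearing just those two partners. The other molecule is plain ethyne: C3 and C4 share the triple bond, and each bears one hydrogen and no other group, so only the labels tell the two carbons apart. Now the changes. H9 moves from oxygen to carbon: O9-H9 breaks and C3-H9 forms. In the same step C4-S6 forms, tying sulfur to the other alkyne carbon. What is new in the product: C3-C4, triple in the drawing, is now a double bond, making a vinyl group on sulfur, with C3 bearing two hydrogens, the former H9 among them, and C4 bearing S6 and one hydrogen. S6 now has three partners, S6-O9 has gone from a single to a double bond, and O9, stripped of its hydrogen, is the sulfoxide oxygen.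
We have computed 37 reactions of this reaction's class ourselves and counted them into a card (the numbers of one class's reactions, counted together); as drawn, each of them is a syn addition of a sulfenic acid to an alkyne over five centres, giving the vinyl sulfoxide; all of them pair ethyne with a sulfenic acid, or a terminal alkyne with methanesulfenic acid or another sulfenic acid; in all they have 10 to 16 non-hydrogen atoms. From member to member of the card the group on the triple bond and the group on the sulfur of a sulfenic acid change. At ωB97M-V/def2-TZVP//B3LYP-D3(BJ)/def2-SVP in the gas phase, all energies are electronic; a barrier counts from the separated molecules. The card's barriers: median 13.1 kcal/mol; eight in ten from 11.6 kcal/mol to 16.1 kcal/mol. The card checks itself: one member is left out and estimated by the median of the rest, and so each in turn; the mean miss is 1.6 kcal/mol, and for 73% of the members the estimate comes within two kcal/mol. Made without this reaction, the estimate is 13.0 kcal/mol. This reaction's barrier from the calculation itself is 13.9 kcal/mol. The range of eight in ten of the card's barriers has this one inside it. The estimate stands 0.9 kcal/mol too low, which is smaller than the 1.6 kcal/mol that the card errs by on the mean. At the saddle point, for C3-H9 eight of ten of the card's reactions have 1.38 Å to 1.49 Å, the card estimates 1.44 Å, and the calculation gives 1.44 Å; for C4-S6 eight of ten of the card's reactions have 2.36 Å to 2.46 Å, the card estimates 2.40 Å, and the calculation gives 2.37 Å; for O9-H9 eight of ten of the card's reactions have 1.13 Å to 1.21 Å, the card estimates 1.17 Å, and the calculation gives 1.17 Å.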